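Every bond stays in place on both sides of the step you asked about, and the drawing is the same at start and end: `[C@@H:1]1([CH2:2]n2cncc2)[CH2:7][CH2:3][CH2:6][N:5]([CH2:4]1)S(c1ccc2nsnc2c1)(=O)=O`. The moving part is the ring itself, read round as C6-C3-C7-C1-C4-N5 and closing from N5 back to C6. N5 carries the sulfonyl group, whose sulfur holds the benzothiadiazole, and C1 carries C2, the methylene arm that ends in the imidazole ring. The step is a piperidine ring moving out of its chair. The sulfonyl group and the benzothiadiazole ride along outside the moving atoms. In the chair, C2 on C1 is equatorial. A chair lies at the start and a twist-boat at the end. OrbMol v2 (a neural network potential) provided both energies and geometries.

The forecaster, given only the drawing and the motion, began from the familiar all-carbon ring and its usual cost of leaving the chair. It reasoned that the sulfonyl group drew the lone pair of N5 towards sulfur and flattened that nitrogen, and that the shorter carbon-nitrogen bonds softened the torsions around it, which ought to trim the barrier a little and ease the twist-boat too. It saw that the arm on C1 began with no crowding to relieve, and concluded that the motion gained nothing from released strain. It judged that the arm could settle in the twist-boat without flagpole contacts and swing clear of any clash on the way up. The sulfonyl group, it thought, could turn at little cost while the benzothiadiazole stayed remote. It allowed that a weak contact between imidazole hydrogens and a sulfonyl oxygen, or dispersion with the aryl ring, could nudge the end energy down in the gas phase. It settled on a barrier a little under the carbocyclic figure and an end a little under the carbocyclic twist-boat.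

Now the calculation, run on the whole molecule with the sulfonyl group and both aromatic rings in place. With the same drawing at both ends, every energy here is the cost of motion alone, with no bond made or broken. The scale is gas-phase electronic energy, from the starting minimum. The path crosses a saddle point 10.6 kcal/mol above the start. The barrier comes from a single starting conformer. For the barrier the forecast was 9.5 kcal/mol, 1.1 kcal/mol too low. The end lies 5.3 kcal/mol above the start. A ring sitting there faces a barrier of 5.3 kcal/mol for the way back. On end minus start the forecaster gave 4.5 kcal/mol, which is 0.8 kcal/mol too low. The potential was built to copy ωB97M-V with def2-TZVPD.

Geometric readings follow the ring along the path, first at the ring atoms, then at N5. At the top of the barrier the ring's puckering amplitude comes to 0.53 Å; it is 0.55 Å in the chair and 0.73 Å in the twist-boat. The total of the bond angles around N5 goes from about 355° in the chair to 354° at the top of the barrier and to about 355° in the twist-boat. Keep a boundary in mind when you quote these energies. The step stops short of the inverted chair, which was not computed.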